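The step as drawn: `[Rh+2:5]<-1<-2<-3<-4(<-[cH-]5[cH]1[cH]2[cH]4[cH]35)(<-[n:4]1c(-c2[cH:3]cc(cc2)O)cnc2c(nc(nc12)O)O)[O:1]C(C(C)(C)C)=[O:6]>>[Rh+2:5]<-1<-2<-3<-4<-5([c:3]6c(ccc(O)c6)-c6cnc7c(nc(O)nc7[n:4]61)O)(<-[cH]1[cH-]5[cH]4[cH]2[cH]13)<-[O:1]=C([OH:6])C(C)(C)C`

Energies and structures were computed with OrbMol v2 (a neural network potential).

I start at the far end of the drawing, at the hydroxy group on the benzene ring, and walk inward. From the carbon carrying that hydroxy group, going round the ring, I pass one unlabelled ring carbon and reach C3, which carries H3. The next ring carbon holds the single bond out to a fused pair of six-membered rings, each with a pair of ring nitrogens. The far ring of that pair has its own hydroxy groups, and they stay out of the action. In the nearer ring, the carbon taking the benzene link sits next to N4, and N4 gives its electrons to Rh5. That brings me to the metal.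

The ligands of Rh5 at the start include cyclopentadienyl and pivalate. The cyclopentadienyl ring holds Rh5 side-on through all its carbons. O1 sits on the metal, and O6 shares a carbon with O1, next to a tert-butyl group.

What happens here is a carbon-hydrogen cleavage at rhodium in which a bound carboxylate takes the hydrogen.

By the drawing, Rh5-C3 and H3-O6 form, and C3-H3 breaks. At the finish, Rh5, N4, C3 and the linking carbons make a five-membered ring, and O6 carries the former H3 while O1 stays on the metal.

What does the drawing keep from me? First, does C3 already sit by the metal before anything happens? The drawing omits it, but at the start C3 is in contact with Rh5. At the outset Rh5-C3 is 2.58 Å, at the top 2.23 Å, at the finish 2.03 Å.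

How does the hydrogen travel between its partners? C3-H3 moves from 1.09 Å at the outset to 1.27 Å at the top. H3-O6 is 1.42 Å at the top and 0.98 Å at the finish. The angle C3-H3-O6 measures 158° at the top.

What do the angles at the metal look like? At the top the angle O1-Rh5-C3 comes to 102°. At the top the angle N4-Rh5-C3 is 77°, at the finish 79°.

And do the bystanders on Rh5 hold still? Rh5-N4 moves from 2.08 Å at the outset to 2.09 Å at the top and to 2.08 Å at the finish. Rh5-O1 is 2.02 Å at the outset, 2.06 Å at the top and 2.14 Å at the finish.

OrbMol v2 approximates ωB97M-V/def2-TZVPD; a small network trained at this level on like steps corrected its electronic energies.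

On to the energies.

Gas-phase electronic energy is meant, measured from the starting minimum.

This step has a barrier that comes to 4.1 kcal/mol.

The barrier belongs to one initial conformer.

The barrier is counted from the form with a free carboxylate arm, not from the chelate. The step ends 18.3 kcal/mol below its start.

Some caveats go in my notes here. Zero-point energy is left out of the electronic energies, and a hydrogen moves in this step. The complex is a singly charged cation, computed without a counterion.

The earlier and later steps of the cycle were left out.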